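`C[C@H:1]1[CH:9]=[C:5](C=O)[CH2:3][C:2]1=[O:6]>>C/[CH:1]=[CH:9]/[C:5](C=O)=[CH2:3].[C-:2]#[O+:6]`

`C[C@@H:1]1[CH:9]=[C:5](c2ccc(F)cc2)[CH2:3][C:2]1=[O:6]>>C/[CH:1]=[CH:9]/[C:5](c1ccc(F)cc1)=[CH2:3].[C-:2]#[O+:6]`

Each of the two reactions drawn here, read from left to right, is a cheletropic loss of carbon monoxide from a cyclic ketone to a diene.

What stays the same in both: the reactant is a five-membered ring ketone with a methyl group on one ring carbon and one carbon-carbon double bond in the ring. Walking round the ring, C2 is the carbonyl carbon and carries O6. C1 carries the methyl group and is bonded to C2 and C9. C9 is double-bonded to C5, C5 is bonded to the methylene carbon C3, and C3 is bonded to C2. In both reactions C1-C2 and C3-C2 break, C2-O6 rises from a double to a triple bond, and C2 leaves with O6 as carbon monoxide. In the remaining chain, C1-C9 rises to a double bond, C5-C3 rises to a double bond, and C9-C5 drops to a single bond. That chain is the second product, an open diene with the methyl group on C1 and a methylene end at C3.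

The one group that changes sits on C5: a formyl group in the formyl member, a 4-fluorophenyl group in the 4-fluorophenyl member. C5 is next to C3, which loses its bond to C2, and it stays attached to the group in the diene.

A gap is called only where it is larger than 1.0 kcal/mol; no structure is optimised anew for either level: the geometries are those of B3LYP-D3(BJ)/def2-SVP; all barriers here are electronic energies in the gas phase; the two barriers have the same kind of zero: the reactant at its lowest located minimum.

At B3LYP-D3(BJ)/def2-SVP the barrier is 49.6 kcal/mol for the formyl member and 53.1 kcal/mol for the 4-fluorophenyl member: the two lie 3.5 kcal/mol apart, and the formyl member has the lower barrier.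

At ωB97M-V/def2-TZVP the calculation gives 52.9 kcal/mol for the formyl member and 55.1 kcal/mol for the 4-fluorophenyl member; between the two lies a gap of 2.2 kcal/mol, the formyl member being the lower.

The formyl member's barrier moves by +3.3 kcal/mol from B3LYP-D3(BJ)/def2-SVP to ωB97M-V/def2-TZVP, the 4-fluorophenyl member's by +2.0 kcal/mol; with its sign, as the 4-fluorophenyl member's barrier less the formyl member's, the gap reads +3.5 kcal/mol and then +2.2 kcal/mol: a move of 1.3 kcal/mol.

With 320 pairs of 264 reactions of this class counted, a barrier's move has a median size of 2.5 kcal/mol, a gap's move one of 0.4 kcal/mol, and eight of ten gaps move by no more than 0.8 kcal/mol; the order that is called at B3LYP-D3(BJ)/def2-SVP, in 131 pairs, stands at ωB97M-V/def2-TZVP in 107, is turned round in none and is too close to call in 24; this pair is one of those counted.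

Where a further pair of the class comes in, the gap at ωB97M-V/def2-TZVP is estimated as the gap at B3LYP-D3(BJ)/def2-SVP, plus or minus 0.8 kcal/mol in eight cases of ten; a barrier by itself moves by 2.5 kcal/mol in the median, at least twice as far as a gap (0.4 kcal/mol); these numbers leave aside how near either level comes to the truth.

With 1.3 kcal/mol, the move of this pair's gap lies beyond the allowance of 0.8 kcal/mol; the order of the two holds, with the formyl member the lower at B3LYP-D3(BJ)/def2-SVP as at ωB97M-V/def2-TZVP.

How often such an estimate holds was counted on some computed cases of the class; for further cases it may hold less often.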